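How high is the barrier of this one step? Here is what I have to work with: `c1cc2c(cc1-c1cnc(C)cc1)cc[c:8]([O-:6])n2.[CH3:4][Br:2]>>c1(C)ncc(cc1)-c1ccc2n[c:8]([O:6][CH3:4])ccc2c1.[Br-:2]`. As drawn, the step is a substitution of halide by an aryloxide.

I read the left side. O6 carries the negative charge. It sits on C8, and C8 is a ring carbon next to the ring nitrogen. That ring is fused to a second six-membered ring, which carries a methylpyridine ring. On the other partner, C4 is a methyl carbon bonded to Br2. I read the right side. O6 is bonded to C4, and bromide stands alone. So two changes are needed: O6-C4 forms and C4-Br2 breaks.

What are the lengths on the two sides? The bromomethane has a C4-Br2 length of 1.97 Å at the reactant end. The product has O6-C4 at 1.45 Å at the path's product end.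

Now the saddle point. What do O6-C4 and C4-Br2 look like there? The optimised structure has 2.02 Å for O6-C4 and 2.38 Å for C4-Br2 at the saddle. How do the three atoms line up? I find an angle O6-C4-Br2 of 176° in the transition structure.

Next I want a measure of bonding. GFN2-xTB yielded charges and Wiberg bond orders. How far has each bond changed? I read O6-C4 with a bond order of 0.33 at the transition state and C4-Br2 with a bond order of 0.57. O6 has one other bond, C8-O6. For that one I note C8-O6 with a bond order of 1.40.

Which partner gives electrons? The substrate has given up charge at the transition state, and the bromomethane has taken up charge at the transition state.

One question is left, the one I opened with. The scale is gas-phase electronic energy, from the partners' complex, where nothing else is named. Both geometries and energies are those of OrbMol v2, which is a neural network potential. The calculation returns a barrier that comes to 12.7 kcal/mol. The barrier comes from a single starting conformer. The potential imitates ωB97M-V with def2-TZVPD.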